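Here is the step, `CC(=O)[N-:1][N+:2](C)=[CH2:7].COC[CH:5]=[CH2:8]>>COC[C@H:5]1[N:1](C(C)=O)[N:2](C)[CH2:7][CH2:8]1`: which bonds have to be made and which broken? You make C7-C8 and N1-C5, C7-N2 drops to a single bond, C8-C5 drops to a single bond, and no bond is lost as drawn. As drawn, from left to right, this step is a 1,3-dipolar cycloaddition of an azomethine imine to an alkene. What is the first molecule? It holds two bonded nitrogens. N1 carries the formal negative charge and an acetyl group. N2 carries the formal positive charge and a methyl group, and its double bond runs to C7, a methylene end. And the second molecule? It is an ether with a terminal alkene: C8 is the methylene end of the double bond, and C5, the other alkene carbon, bears one hydrogen and a methoxymethyl group. What is new in the product? You now have a five-membered ring of N1, N2, C7, C8 and C5 with no formal charges, and C5 is a stereocentre that keeps its methoxymethyl group and now bears N1.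

B3LYP-D3(BJ)/def2-SVP, gas phase, for energies, geometries and harmonic frequencies alike; in this class two molecules meet at the saddle point, and both barriers count from the separated molecules. The energy that vibrations keep at absolute zero, the zero-point energy, differs between starting point and saddle point: that difference is added to the electronic barrier. This step's barrier is 5.4 kcal/mol in electronic energy and 6.9 kcal/mol with zero-point energy: a correction of +1.5 kcal/mol. Among 101 steps of this class the correction runs from +1.2 kcal/mol to +1.7 kcal/mol in four cases of five, with +1.5 kcal/mol as its median; the step told here lies inside that range. With only the electronic barrier of a further step in hand: add 1.5 kcal/mol, keep 0.3 kcal/mol as margin; at least four of five counted steps lay inside. 5.4 kcal/mol plus 1.5 kcal/mol makes 6.9 kcal/mol; computed: 6.9 kcal/mol; the gap, 0.0 kcal/mol, lies inside the margin. The path computed for this step runs through the exo saddle point, though the endo one is lower in energy.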